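Drawn: `CO[Si:9]OC.Fc1cccc([SiH3:8])c1>>CO[SiH:9](OC)[SiH2:8]c1cccc(F)c1`. Si9 carries two methoxy groups and nothing else. Si8 carries a fluorophenyl ring, with the fluorine meta to Si8, and three hydrogens, one of them H8. In the product, Si9 bears the two methoxy groups, the former H8 and the group built on Si8. Partner A is `CO[Si:9]OC`, which bears Si9, and partner B is `Fc1cccc([SiH3:8])c1`, which bears H8 and Si8. The step drawn here, read from left to right, is an insertion of a silylene into the Si-H bond of a hydrosilane.

Two bonds form, Si9-Si8 and Si9-H8, and one breaks, Si8-H8. Open points for later me: how long are these three bonds at the saddle point, where does it lie between the two ends of the path, and which partner gives up charge? After that, how high is the climb and where does the step end?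

Look at the saddle point. The optimised structure has a single imaginary frequency of 447i cm-1 and lengths of 2.35 Å for Si9-Si8 and 1.81 Å for Si9-H8 and 1.73 Å for Si8-H8 at the transition state. Which bond moves in the imaginary mode? Of the stretching of the three forming and breaking bonds in the imaginary mode, Si9-H8 makes up 52%. Is there an intermediate on the way? The path has a single stage.

Now the bonding. The bond orders are of Wiberg's kind, in the IAO basis and the charges are IAO charges, at B3LYP-D3(BJ)/def2-SVP. How far has each bond come? The structure has Si9-Si8 with a bond order of 0.72 at the transition state, Si9-H8 with a bond order of 0.48 and Si8-H8 with a bond order of 0.40. At the transition state, Si9-H8 is less advanced than Si9-Si8, and Si9-Si8 is further along than Si8-H8 at the transition state. Where does that place the saddle point? The three forming and breaking bonds have made 64% of their change in bond order on average at the transition state, and this is a late transition state.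

Which partner gives up electrons? Start with the frontier orbitals: the gap from the HOMO of partner B to the LUMO of partner A at B3LYP-D3(BJ)/def2-SVP, 6.0 eV, is larger than the gap from the HOMO of partner A to the LUMO of partner B at B3LYP-D3(BJ)/def2-SVP, 5.7 eV. For the charge itself, partner A has given up 0.09 e of charge at the transition state, and partner B has taken up 0.09 e of charge at the transition state.

Energies last. The level is ωB97X-D/def2-TZVP//B3LYP-D3(BJ)/def2-SVP in the gas phase, the energies are given in electronic energy and a barrier is counted from the complex of the two partners, unless something else is named. The calculation gives a barrier of 26.0 kcal/mol in electronic energy above the complex of the two partners at ωB97X-D/def2-TZVP//B3LYP-D3(BJ)/def2-SVP in the gas phase. In the calculation, the step ends with a reaction energy of -23.6 kcal/mol in electronic energy between the minima at the two ends of the path at ωB97X-D/def2-TZVP//B3LYP-D3(BJ)/def2-SVP in the gas phase.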